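`CC[C:5]#[N+:4][CH2-:1].c1csc([C:2]#[CH:8])c1>>CC[C:5]1=[N:4][CH2:1][C:2](c2cccs2)=[CH:8]1`

`CC[C:5]#[N+:4][CH2-:1].CS[C:2]#[CH:8]>>CC[C:5]1=[N:4][CH2:1][C:2](SC)=[CH:8]1`

The pair shown is made of two reactions of a single class: each time, from left to right as drawn, a 1,3-dipolar cycloaddition of a nitrile ylide to an alkyne.

The single change between the two reactions is the group on C2: the 2-thienyl member carries a 2-thienyl group there, the methylthio member a methylthio group. On the left-hand side of each reaction stand two separate molecules. One is the nitrile ylide, with a negative formal charge on its methylene end C1 and a positive one on N4. The other is a terminal alkyne, whose C8 bears hydrogen and whose C2 bears the group. On the right-hand side of each reaction stands one molecule with a five-membered ring. Its ring atoms, in sequence, are C5, N4, C1, C2 and C8. In both reactions the right-hand side has two bonds that the left-hand side lacks, C5-C8 and C1-C2. C8-C2 drops to a double bond. N4 and C1 carry no formal charge on the right-hand side, and the nitrogen-carbon triple bond of the left-hand side stands there as a double bond. No bond drawn on the left-hand side is gone. On both sides the changed group sits directly on C2, an atom whose bonds change: on the left-hand side on an alkyne carbon, on the right-hand side on the ring carbon that holds the new bond to C1 and the double bond to C8. The 2-thienyl group is attached through a ring carbon, the methylthio group through sulfur.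

A reaction energy is, for both members, the difference between the separate, relaxed molecules of the two sides, left-hand side subtracted from right-hand side; lower means more negative or less positive, and a lower member is named only where the two differ by more than 1.0 kcal/mol; the structures of reactants and products were optimised once, at B3LYP-D3(BJ)/def2-SVP, and both levels use them; gas phase and electronic energy are common to the four reaction energies.

The 2-thienyl member has a reaction energy of -93.5 kcal/mol at M06-2X/def2-TZVP, the methylthio member one of -95.8 kcal/mol: a difference of 2.3 kcal/mol, and the methylthio member lies lower.

At ωB97M-V/def2-TZVP the 2-thienyl member shows a reaction energy of -98.0 kcal/mol, the methylthio member one of -100.1 kcal/mol: a difference of 2.1 kcal/mol, and the methylthio member lies lower.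

The difference, the methylthio member's reaction energy less the 2-thienyl member's, is what a formal exchange would cost or give: the methylthio member's reaction forwards together with the 2-thienyl member's backwards.

The shifts from M06-2X/def2-TZVP to ωB97M-V/def2-TZVP are -4.5 kcal/mol (the 2-thienyl member) and -4.3 kcal/mol (the methylthio member); the difference reads -2.3 kcal/mol at M06-2X/def2-TZVP and -2.1 kcal/mol at ωB97M-V/def2-TZVP and so changes by 0.2 kcal/mol.

The count for this class covers 330 pairs built from 305 reactions: 0.2 kcal/mol is the median size of a difference's change, 4.7 kcal/mol that of a reaction energy's shift; in eight pairs out of ten the change is 0.5 kcal/mol or less; ranking is possible at M06-2X/def2-TZVP for 187 pairs: at ωB97M-V/def2-TZVP the ranking comes out the same in 174, opposite in none, too close to call in 13; the pairs counted for the class include this pair.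

In the case of one more pair from this class, carry the difference at M06-2X/def2-TZVP over unchanged; eight times out of ten the difference at ωB97M-V/def2-TZVP lies within 0.5 kcal/mol of that; in 174 of the 187 ranked pairs the lower member stays the same; for a single reaction energy the median shift is 4.7 kcal/mol: at least twice a difference's 0.2 kcal/mol; whether either level is right in itself, these counts do not say.

This pair's own difference changes by 0.2 kcal/mol between the two settings, within the rule's 0.5 kcal/mol; the methylthio member stays the lower member, at M06-2X/def2-TZVP and at ωB97M-V/def2-TZVP.

How often such an estimate holds was counted on some computed cases of the class; for further cases it may hold less often.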